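`C[C:3](C#N)=[N+:4]=[N-:7].COC[CH:9]=[S:8]`

Notes for later: one saddle point, several barriers. C3 carries a methyl group and a cyano group and is double-bonded to N4, which bears the positive charge; N7, at the end of the chain, bears the negative charge. C9 carries a methoxymethyl group and one hydrogen, and its double bond goes to S8. Drawn in full: `C[C:3](C#N)=[N+:4]=[N-:7].COC[CH:9]=[S:8]>>COC[C@H:9]1[N:7]=[N:4][C@@:3](C)(C#N)[S:8]1`. The step drawn here, read from left to right, is a 1,3-dipolar cycloaddition of a diazo compound to a thiocarbonyl group. C3-S8 and N7-C9 are the two new bonds, and C3-N4 and S8-C9 each drop to a single bond. The product holds a ring of five atoms: C3, N4, N7, C9 and S8.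

How high is the climb to the saddle point? What kind of energy does that number mean, and where does the count start?

Convention for these notes: unless the sentence names something else, read every energy as electronic energy at ωB97M-V/def2-TZVP on geometries from B3LYP-D3(BJ)/def2-SVP in the gas phase and every barrier as measured from the separated molecules. The starting figure is a barrier that comes to 6.6 kcal/mol in electronic energy above the separated molecules at ωB97M-V/def2-TZVP//B3LYP-D3(BJ)/def2-SVP in the gas phase. The next stop on the ladder is a barrier that comes to 7.7 kcal/mol in electronic energy with zero-point energy above the separated molecules at ωB97M-V/def2-TZVP//B3LYP-D3(BJ)/def2-SVP in the gas phase. Then comes a barrier that comes to 7.2 kcal/mol in enthalpy above the separated molecules at ωB97M-V/def2-TZVP//B3LYP-D3(BJ)/def2-SVP in the gas phase.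

The free energy of activation is the gap in Gibbs free energy between the saddle point and the starting point of the count, at a given temperature and standard state.

The harmonic treatment yields a barrier that comes to 20.4 kcal/mol in free energy (harmonic, 1 atm) above the separated molecules at ωB97M-V/def2-TZVP//B3LYP-D3(BJ)/def2-SVP in the gas phase. Swapping the treatment of the low modes gives a barrier that comes to 21.2 kcal/mol in free energy (low modes after Grimme, 1 atm) above the separated molecules at ωB97M-V/def2-TZVP//B3LYP-D3(BJ)/def2-SVP in the gas phase. Swapping the standard state as well gives a barrier that comes to 19.3 kcal/mol in free energy (low modes after Grimme, 1 M) above the separated molecules at ωB97M-V/def2-TZVP//B3LYP-D3(BJ)/def2-SVP in the gas phase. Its harmonic counterpart is a barrier that comes to 18.5 kcal/mol in free energy (harmonic, 1 M) above the separated molecules at ωB97M-V/def2-TZVP//B3LYP-D3(BJ)/def2-SVP in the gas phase. Read as a shift on the geometry calculation, at B3LYP-D3(BJ)/def2-SVP in the gas phase, free energy (low modes after Grimme, 1 M) in place of electronic energy raises the barrier, counted from the separated molecules, by 12.7 kcal/mol.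

All of that counts from the separated molecules. Where else can the count start? The two partners also form a complex, the minimum at the reactant end of the path. From there the calculation has a barrier that comes to 10.8 kcal/mol in electronic energy above the complex of the two partners at ωB97M-V/def2-TZVP//B3LYP-D3(BJ)/def2-SVP in the gas phase. The matching free-energy figure is a barrier that comes to 13.3 kcal/mol in free energy (low modes after Grimme, 1 M) above the complex of the two partners at ωB97M-V/def2-TZVP//B3LYP-D3(BJ)/def2-SVP in the gas phase.

How far apart do the two zeros lie? Counted from the complex of the two partners the barrier in electronic energy at B3LYP-D3(BJ)/def2-SVP in the gas phase is 6.3 kcal/mol higher than counted from the separated molecules. One caution: in a basis of this size each partner borrows the other's basis functions once the two are close, which lowers the complex and the transition state by a few kcal/mol against the separated molecules (basis-set superposition).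

Where does the step lead? The geometry calculation finds a -23.3 kcal/mol reaction energy in electronic energy between the minima at the two ends of the path at B3LYP-D3(BJ)/def2-SVP in the gas phase. The single-point energies give a -31.0 kcal/mol reaction energy in electronic energy between the minima at the two ends of the path at ωB97M-V/def2-TZVP//B3LYP-D3(BJ)/def2-SVP in the gas phase.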